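`C[Se@@:5]([CH2:3][CH:4]=[CH2:2])=[O:1]`

You are looking for the ring of atoms in which the bonds change, and we begin there: at the saddle point of this step, the reacting atoms O1, Se5, C3, C4 and C2 form a ring of five atoms. Here is the reaction as drawn: `C[Se@@:5]([CH2:3][CH:4]=[CH2:2])=[O:1]>>C[Se:5][O:1][CH2:2][CH:4]=[CH2:3]`. As drawn, from left to right, this step is a [2,3]-sigmatropic rearrangement of an allylic sulfoxide or selenoxide (the Mislow-Evans type).

What is the starting molecule? It is a selenoxide. Se5 carries a methyl group, O1 through a drawn double bond, and a three-carbon allylic chain through C3. The selenium is drawn with a defined configuration, as a stereocentre. Along the chain, C3 is a methylene group, C4 bears one hydrogen, and C2 is the terminal methylene end, joined to C4 by a double bond. The chain has hydrogens as its only substituents, and the methyl group on Se5 stays in place through the whole step.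

Which atoms become bonded? O1 and C2 stand apart in the reactant, and C2-O1 is the new bond. Which bond is lost? C3-Se5 breaks, and the chain leaves the selenium at that carbon. What of the three bonds in between? C4-C3 rises to a double bond, C2-C4 drops to a single bond, and Se5-O1 drops to a single bond.

What is new in the product? O1 now bridges Se5 and the chain at C2, Se5 bears the methyl group and O1, and C3 is the terminal methylene end of the new double bond. The drawing of the product carries its selenium as an open two-coordinate centre.

Both barriers count from the reactant at its lowest located minimum, at B3LYP-D3(BJ)/def2-SVP in the gas phase, with geometries and harmonic frequencies of that level; in this class one molecule passes through the saddle point. The energy that vibrations keep at absolute zero, the zero-point energy, differs between starting point and saddle point: that difference is added. In electronic energy 9.2 kcal/mol, with zero-point energy 9.0 kcal/mol: this reaction's correction comes to -0.2 kcal/mol. Over 114 counted reactions of the class: a median of -0.7 kcal/mol, -1.0 kcal/mol to -0.5 kcal/mol for four in five. Among these reactions a correction of -0.7 kcal/mol brought the electronic barrier to the one with zero-point energy, within a margin of 0.3 kcal/mol, in at least four cases in five. For this reaction the median correction gives 8.5 kcal/mol, the computed barrier 9.0 kcal/mol: a gap of 0.5 kcal/mol, outside the margin. With the geometries unchanged, a better level, ωB97M-V/def2-TZVP, gives this step an electronic barrier of 17.5 kcal/mol.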